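Study note on one step. The forecaster could see the drawn structures, the two bonds that change and what was being asked. It could see no number of the calculation.

The step as drawn: `COc1ccc(Cc2nc(-c3cc(Br)c(O)c(Br)c3)cn[c:6]2[Cl:8])cc1Br.C1CC[NH:1]C1>>COc1ccc(Cc2nc(-c3cc(Br)c(O)c(Br)c3)cn[c:6]2[NH+:1]2CCCC2)cc1Br.[Cl-:8]`

The drawing shows an attack of a neutral amine on a heteroaryl carbon that bears chlorine.

The ring of the substrate is six-membered and holds two nitrogens. The pyrrolidine is a five-membered ring with one nitrogen. C6 bears Cl8 and has a ring nitrogen as a neighbour, and N1 carries a hydrogen. C6-N1 forms and C6-Cl8 breaks. In the product N1 carries a hydrogen and a positive charge, and Cl8 stands apart as chloride.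

From the structures the forecaster reasoned that the two ring nitrogens would take up negative charge, which is partly mistaken: only the one next to C6 can do so by resonance, while the other is meta to C6 and helps inductively. It expected a strongly nucleophilic amine and an electron-poor substrate to help as well. Attraction between the two molecules was thought to lower the barrier somewhat. The forecaster argued that two neutral molecules would have to build up separated charges with no base present. The forecaster judged that this separation would cost a lot despite that help. The forecaster pictured C6-N1 at the transition state as substantially formed but longer than a normal single bond to an ammonium nitrogen. The forecaster expected C6-Cl8 to be clearly stretched there.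

Now the calculation. Geometries and energies come from OrbMol v2, a neural network potential. Barriers are measured from the separated molecules and given as gas-phase electronic energy, unless said otherwise.

How high is the step? The calculation gives a barrier of 12.2 kcal/mol. The blind forecast of 30.0 kcal/mol for the barrier proved 17.8 kcal/mol too high. Only one starting conformer was followed.

GFN2-xTB supplied the Wiberg bond orders and the charges. Between the partners, the substrate has taken up charge at the transition state, and the pyrrolidine has given up charge at the transition state. The two changing bonds show a bond order of 0.59 for C6-N1 at the transition state beside a bond order of 0.80 for C6-Cl8.

Two lengths frame the saddle point: a C6-Cl8 distance of 1.74 Å at the reactant end of the path and a C6-N1 distance of 1.46 Å at the product end of the path. For the forming bond, the optimised structure has a C6-N1 distance of 1.73 Å at the transition state. The forecast of 1.70 Å for C6-N1 proved 0.03 Å too short. For the breaking bond, the structure shows a C6-Cl8 distance of 1.88 Å at the transition state. The forecast of 2.20 Å for C6-Cl8 proved 0.32 Å too long. The potential was trained to reproduce ωB97M-V/def2-TZVPD results. To match DFT on steps of this kind, the energy of the saddle point was lowered by three tenths of a kcal/mol.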